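The first look falls on two structures: `[H]/N=[CH:5]\[C:3](=C)[CH:4]=[CH2:1]>>[H]/N=[CH:5]\[CH2:1][CH:4]=[C:3]=C`.

The forecaster thought at once of a carbon group migrating across a three-carbon framework. As drawn, C5 is the imine carbon and sits on C3 in the reactant. C3 also carries a methylene group and C4, and C4 is doubly bonded to C1. C5-C1 forms and C3-C5 breaks. C3-C4 rises to a double bond and C4-C1 drops to a single bond, so C3 ends as the central carbon of an allene. The reacting atoms C5, C3, C4 and C1 form a ring of four atoms at the transition state.

What should such a shift cost? The forecaster reasoned that a concerted thermal shift of a carbon group had no low-energy pericyclic route. It reasoned that the suprafacial path would be electronically disfavored. It also judged that inversion at a trigonal migrating carbon would be awkward for an imine carbon. The forecaster pictured a transition state with substantial biradical character and C5 shared between C3 and C1. It expected the imine to spread some unpaired density onto nitrogen. It also expected the allylic fragment to spread its radical over C3, C4 and C1. The forecaster concluded that this delocalization would temper the cost somewhat.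

Where on the path should the transition state stand? The forecaster judged the step to be uphill. It reasoned that the reactant would enjoy cross-conjugation of the diene with the imine. It reasoned that the product would be an allene with an isolated imine. The forecaster concluded that the transition state would be late. The forecaster expected C3-C5 to be slightly longer than C5-C1 at that point.

How high is the climb in the calculation? Energies are given in electronic energy at ωB97M-V/def2-TZVP//B3LYP-D3(BJ)/def2-SVP in the gas phase, unless something else is named, and a barrier is counted from the minimum at the reactant end of the path. For the whole step the calculation has a reaction energy in electronic energy between the minima at the two ends of the path at ωB97M-V/def2-TZVP//B3LYP-D3(BJ)/def2-SVP in the gas phase that comes to 13.0 kcal/mol. The climb to the saddle point comes out as a 94.1 kcal/mol barrier in electronic energy above the minimum at the reactant end of the path at ωB97M-V/def2-TZVP//B3LYP-D3(BJ)/def2-SVP in the gas phase. The blind forecast of 52.0 kcal/mol for the barrier in electronic energy above the minimum at the reactant end of the path at ωB97M-V/def2-TZVP//B3LYP-D3(BJ)/def2-SVP in the gas phase lies 42.1 kcal/mol under the calculated value.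

What are the distances between the carbons that trade partners? The new bond ends the path with a C5-C1 distance of 1.51 Å at the product end of the path. The optimised saddle point has a C5-C1 distance of 2.10 Å at the transition state. The forecast of 2.15 Å for C5-C1 is 0.05 Å longer than the calculated value and counts as a hit.

The bond that breaks starts out with a C3-C5 distance of 1.49 Å at the reactant end of the path. The saddle point places it at a C3-C5 distance of 2.08 Å at the transition state. The forecast of 2.25 Å for C3-C5 is 0.17 Å longer than the calculated value. C5-C1 at the transition state, 2.10 Å, and C3-C5, 2.08 Å, are about the same.

What do the reacting carbons carry at the two points of the path? Bond orders are Wiberg bond orders in the IAO basis and charges are IAO charges, at B3LYP-D3(BJ)/def2-SVP. The migrating carbon starts with 0.04 e on C5 at the reactant end of the path and comes to 0.12 e on C5 at the transition state. Its new partner starts with -0.28 e on C1 at the reactant end of the path and comes to -0.37 e on C1 at the transition state. Its old partner starts with -0.02 e on C3 at the reactant end of the path and comes to -0.07 e on C3 at the transition state.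

How far has each bond come at the saddle point? The two bonds of the migrating carbon show a bond order of 0.35 for C5-C1 and a bond order of 0.32 for C3-C5. Within the three-carbon chain stand a bond order of 1.31 for C3-C4 and a bond order of 1.25 for C4-C1. C5-C1 stands at 34% of its change in bond order, and C3-C5 stands at 69% of its change in bond order. C3-C5 is further along than C5-C1 at the transition state, and along the path the bonds change in one stage. On average the two forming and breaking bonds stand at 52% of their change in bond order at the transition state. The blind forecast that the transition state would be late does not hold: this is a central transition state.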